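`Cl[C:2]([CH:9]=[CH2:8])=[CH2:5].O=C1C=CC(=O)[CH:3]=[C:6]1F`

Look at the ring of six atoms in which the bonds change at the saddle point: C8, C9, C2 and C5 from one molecule, C6 and C3 from the other. The chlorinated diene is `Cl[C:2]([CH:9]=[CH2:8])=[CH2:5]`, and you can read off that the chlorine stands on C2, an inner carbon of the chain that runs from C8 to C5. Its partner is `O=C1C=CC(=O)[CH:3]=[C:6]1F`, a six-membered ring with two carbonyl groups, in which C6 carries the fluorine and C3 carries a hydrogen.

What has to happen? Two bonds form. C8-C3 is a new bond, and C5-C6 is a new bond. Inside the diene, C8-C9 drops to a single bond and C2-C5 drops to a single bond, while C9-C2 rises to a double bond. In the other molecule, C3-C6 drops to a single bond. The product is `O=C1C=CC(=O)[C@@H:3]2[CH2:8][CH:9]=[C:2](Cl)[CH2:5][C@:6]12F`, two rings that share C3 and C6, with the fluorine at one of the shared carbons. The saddle point that was located has the endo shape.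

How high is the climb, and how does the answer depend on the level that is asked? You need a convention before any energy makes sense: barriers are counted from the separated molecules; unless something else is named they are given in electronic energy, in the gas phase, at B3LYP-D3(BJ)/def2-SVP. The saddle point and the minima on both sides were optimised at that level; every other level is a single point on those geometries.

At the geometry's own level the calculation finds a barrier of 8.7 kcal/mol in electronic energy above the separated molecules at B3LYP-D3(BJ)/def2-SVP in the gas phase. The energy between the two sides comes out as a reaction energy of -44.4 kcal/mol in electronic energy between the separate, relaxed molecules of the two sides at B3LYP-D3(BJ)/def2-SVP in the gas phase.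

What happens when you exchange only the basis set? You obtain a barrier of 8.5 kcal/mol in electronic energy above the separated molecules at B3LYP-D3(BJ)/6-31G(d)//B3LYP-D3(BJ)/def2-SVP in the gas phase. Here, set against B3LYP-D3(BJ)/def2-SVP, B3LYP-D3(BJ)/6-31G(d)//B3LYP-D3(BJ)/def2-SVP moves the barrier, counted from the separated molecules, by 0.2 kcal/mol, which counts as about the same, both in electronic energy in the gas phase.

Now turn to the next name on the list. On the same geometries it yields a barrier of 11.6 kcal/mol in electronic energy above the separated molecules at M06-2X/6-31G(d)//B3LYP-D3(BJ)/def2-SVP in the gas phase. For the shift, set against B3LYP-D3(BJ)/def2-SVP, M06-2X/6-31G(d)//B3LYP-D3(BJ)/def2-SVP raises the barrier, counted from the separated molecules, by 2.9 kcal/mol, both in electronic energy in the gas phase. With the other basis set you have a barrier of 15.0 kcal/mol in electronic energy above the separated molecules at M06-2X/def2-TZVP//B3LYP-D3(BJ)/def2-SVP in the gas phase, and set against B3LYP-D3(BJ)/def2-SVP, M06-2X/def2-TZVP//B3LYP-D3(BJ)/def2-SVP raises the barrier, counted from the separated molecules, by 6.3 kcal/mol, both in electronic energy in the gas phase.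

Two names remain. For one of them, set against B3LYP-D3(BJ)/def2-SVP, ωB97X-D/6-311+G(d,p)//B3LYP-D3(BJ)/def2-SVP raises the barrier, counted from the separated molecules, by 6.0 kcal/mol, both in electronic energy in the gas phase. For the other, set against B3LYP-D3(BJ)/def2-SVP, ωB97M-V/def2-TZVP//B3LYP-D3(BJ)/def2-SVP raises the barrier, counted from the separated molecules, by 6.8 kcal/mol, both in electronic energy in the gas phase.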